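`N#C[CH2:8]/[CH:6]=[CH:5]\[CH:3]=[CH2:2]`

What has to happen to the bonds when this cyano compound rearranges, and how high is its barrier?

H8-C2 is the bond to be made and H8-C8 the bond to be broken in `N#C[CH2:8]/[CH:6]=[CH:5]\[CH:3]=[CH2:2]>>N#C/[CH:8]=[CH:6]\[CH:5]=[CH:3]/[CH3:2]`.

The step drawn here, read from left to right, is a [1,5]-sigmatropic hydrogen shift.

Start with the reactant and read it from the cyano end. The cyano group sits on C8, and C8 also bears H8 and a second hydrogen. C8 is therefore a saturated carbon, with single bonds to all four of its neighbours: the cyano carbon, C6 and the two hydrogens. C6 is joined to C5 by a double bond, C5 is joined to C3 by a single bond, and C3 is joined to C2 by a double bond. C6, C5 and C3 each bear one hydrogen, and C2 is a methylene end with two hydrogens. The chain from C8 to C2 holds five carbons, and the two double bonds in it are conjugated. As drawn, the C6-C5 double bond is cis: C8 and C3 stand on the same side of it. The molecule has no ring.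

Now the changes, with H8 as the one atom that changes partner. H8-C8 breaks, and C8 keeps the cyano group and its second hydrogen. H8-C2 forms at the methylene end. The four carbon-carbon bonds between those two carbons all change in the same step. C8-C6 rises to a double bond. C6-C5 drops to a single bond. C5-C3 rises to a double bond. C3-C2 drops to a single bond.

The product is again an open chain, new in its methyl group at C2, which bears the former H8 and the two hydrogens of the methylene end, and in its double bonds C8-C6 and C5-C3, both drawn cis, with the cyano group now conjugated to them.

B3LYP-D3(BJ)/def2-SVP for energies, geometries and harmonic frequencies alike, an ideal gas at 298.15 K and 1 atm; in this class one molecule passes through the saddle point, and barriers count from the reactant at its lowest located minimum.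

From electronic to Gibbs free energy a barrier adds three changes: zero-point energy, thermal enthalpy, and entropy times minus the temperature.

In electronic energy 32.7 kcal/mol, in free energy 31.7 kcal/mol: this reaction's correction comes to -1.0 kcal/mol.

610 reactions counted for the class: a median correction of -1.9 kcal/mol, four in five between -2.9 kcal/mol and -1.1 kcal/mol; here it lies over that range.

A margin of 1.0 kcal/mol around the electronic barrier less 1.9 kcal/mol took in at least four in five of these reactions: keep it for a further reaction.

Here: 30.8 kcal/mol with the median correction, 31.7 kcal/mol by the calculation: 0.9 kcal/mol apart, inside the margin; the margin is the longer of that range's two sides from the median, so a reaction beyond the end nearer the median can still lie inside it.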